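Student: What does this step do to its two molecules, and what can be said of its barrier?

Tutor: Begin with the groups in the drawing, `C=C[C:2]#[N+:7][O-:3].CC[C:8]#[C:1]C(=O)OC>>C=C[c:2]1[n:7][o:3][c:8](CC)[c:1]1C(=O)OC`: a vinyl group sits on C2, the carbon end of the nitrile oxide, with its double bond joined directly to that carbon, while N7 carries the formal positive charge and O3 the formal negative charge. On the alkyne, an ethyl group sits on C8, attached through its methylene, and a methyl ester sits on C1, attached through its carbonyl carbon. As drawn, from left to right, this step is a 1,3-dipolar cycloaddition of a nitrile oxide to an alkyne. Two new bonds form. C2-C1 links the vinyl-bearing carbon to the ester-bearing carbon, and O3-C8 links the oxygen to the ethyl-bearing carbon. The product is an isoxazole, a five-membered ring drawn in the order C2, N7, O3, C8, C1. C2-N7 and C1-C8, triple in the reactants, are bonds of that ring as drawn, and the formal charges of N7 and O3 are gone.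

All barriers rest on electronic energies from B3LYP-D3(BJ)/def2-SVP; the structures are the gas-phase ones throughout, and a solvent model is laid on them in single-point calculations; every barrier is taken from the separated molecules. From the gas phase to a conductor-like polarizable continuum model of toluene this step's barrier goes from 8.0 kcal/mol to 10.0 kcal/mol, and the shift is +2.0 kcal/mol. Taking the 285 counted steps of the class together, the shifts centre on a median of +1.1 kcal/mol, with eight of ten inside +0.6 kcal/mol to +1.6 kcal/mol; this step belongs to those counted and lies above that span. If a further step of this class is in question, the estimate of the barrier in the conductor-like model of toluene is the value in the gas phase plus 1.1 kcal/mol; the margin on that is 0.5 kcal/mol, the farthest that the span runs from its median; the margin speaks of the shift alone and leaves open whether the continuum model is right. Taking this step as the case, 8.0 kcal/mol plus 1.1 kcal/mol is 9.1 kcal/mol; the calculation in the conductor-like model of toluene gives 10.0 kcal/mol; the two lie 0.9 kcal/mol apart, outside the margin; had nothing been added, 2.0 kcal/mol would lie between the two.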